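`C[C@H:7](c1cccc([N+](=O)[O-])c1)[c:5]1[n:1][o:4][c:9](=O)[o:8]1`

Read off the drawing, the reacting carbon C7 carries a methyl group, one hydrogen and a phenyl ring with a nitro group meta to C7, and its fourth bond runs to C5 of a heterocycle: `C[C@H:7](c1cccc([N+](=O)[O-])c1)[c:5]1[n:1][o:4][c:9](=O)[o:8]1>>C[C@H:7](c1cccc([N+](=O)[O-])c1)[N:1]=[C:5]=[O:8].O=[C:9]=[O:4]`. As drawn, from left to right, this step is a loss of carbon dioxide from a dioxazolone to an isocyanate (the Lossen type).

The left side holds one molecule, the dioxazolone. Its heterocycle is a five-membered ring with two oxygens and one nitrogen in it and a carbonyl oxygen outside it. In that ring, N1 lies between C5 and O4, O8 lies between C5 and C9, and C9 bears the carbonyl oxygen as well as its bonds to O4 and O8. The right side holds two molecules. One is the isocyanate, the chain of N1, C5 and O8 with its nitrogen end on C7. The other is carbon dioxide, made up of C9, O4 and the carbonyl oxygen.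

One new bond appears on the product side: C7-N1. Three bonds are gone: C7-C5, N1-O4 and C9-O8. Two of these, N1-O4 and C9-O8, are ring bonds, and with both of them cut the ring falls into the two product molecules. C5-O8 rises to a double bond, and O4-C9 rises to a double bond as well. C7 is a stereocentre, and the labelled drawing gives it the same sense on both sides, with N1 in the place of C5.

The class is one in which one molecule becomes two; for both reaction energies the reactant side's energy is taken off the product side's: a difference between the separate, relaxed molecules of the two sides; the geometries, the harmonic frequencies and the energies all come from one level, B3LYP-D3(BJ)/def2-SVP in the gas phase; each species counts as an ideal gas at 1 atm, 298.15 K. A correction of -14.2 kcal/mol leads from this step's reaction energy of -40.9 kcal/mol in electronic energy to -55.1 kcal/mol in free energy. One molecule ends as two, so vibration has turned into free motion: the entropy term alone comes to -12.9 kcal/mol; zero-point energy and thermal enthalpy make up the other -1.3 kcal/mol of the correction. Over all 8,144 computed steps in which one molecule becomes two, whatever their class, none larger than 24 non-hydrogen atoms, the median of the corrections is -15.1 kcal/mol and four in five fall between -17.1 kcal/mol and -13.3 kcal/mol; where no class is known, take 15.1 kcal/mol off the electronic reaction energy and keep a margin of 2.0 kcal/mol. The margin is too narrow for some kinds of splitting, though, which take off about 18 kcal/mol. In this class by itself 256 steps are counted: a median correction of -14.1 kcal/mol, with four in five from -14.6 kcal/mol to -13.7 kcal/mol; this step lies inside that range. With the class known, take 14.1 kcal/mol off a further step's electronic reaction energy to get the one in free energy, with a margin of 0.5 kcal/mol, that range's farthest reach from its median; the two margins come from how far the corrections scatter; the error of the level itself is in neither. The coarser rule, worked on this step, gives -56.0 kcal/mol where the calculation has -55.1 kcal/mol: 0.9 kcal/mol apart, inside the coarser rule's margin of 2.0 kcal/mol. By the class's rule the estimate is -40.9 kcal/mol less 14.1 kcal/mol, or -55.0 kcal/mol: a gap of 0.1 kcal/mol to the computed -55.1 kcal/mol, inside that rule's margin of 0.5 kcal/mol; on this step the class's rule is the closer of the two.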